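In `C[C:9]#[N+:8][CH2-:1].C/[CH:6]=[CH:3]/CC#N>>C[C:9]1=[N:8][CH2:1][C@@H:6](C)[C@@H:3]1CC#N`, two bonds have to be made, C9-C3 and C1-C6, and no bond is drawn as breaking. C3-C6 drops to a single bond, and N8-C9 from a triple to a double bond. In `[CH2-:1][N+:8]#[C:9]C`, C1 is a methylene end joined to N8, and N8 is joined to C9, which carries a methyl group; the formal charges stand on N8 and C1. In `C/[CH:6]=[CH:3]/CC#N`, C6 carries a methyl group and C3 a methylene that leads on to the cyano group. The new bonds tie C1 to C6 and C9 to C3. The product `CC1=NC[C@@H](C)[C@@H]1CC#N` is a five-membered ring with no formal charge.

The step drawn here, read from left to right, is a 1,3-dipolar cycloaddition of a nitrile ylide to an alkene.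

The saddle point of this step and the minima on both sides were optimised at B3LYP-D3(BJ)/def2-SVP, and every other level named below is a single point on those structures. Two questions stand open. How high does the saddle point lie above the separated molecules at each level? How far does that figure differ from one level to the next?

The setting, unless another is named: electronic energy, B3LYP-D3(BJ)/def2-SVP, the gas phase, with a barrier measured from the separated molecules.

Take the shifts before the barriers themselves, beginning with the dispersion term, which has a figure of its own. At B3LYP-D3(BJ)/def2-SVP, in electronic energy, the D3(BJ) dispersion term lowers the barrier, counted from the separated molecules, by 8.6 kcal/mol. Next stands B3LYP/6-31G(d), a single point on the same structures. In electronic energy in the gas phase, the change from B3LYP-D3(BJ)/def2-SVP to B3LYP/6-31G(d)//B3LYP-D3(BJ)/def2-SVP raises the barrier, counted from the separated molecules, by 7.2 kcal/mol. The remaining level is ωB97M-V/def2-TZVP. In electronic energy in the gas phase, the change from B3LYP-D3(BJ)/def2-SVP to ωB97M-V/def2-TZVP//B3LYP-D3(BJ)/def2-SVP raises the barrier, counted from the separated molecules, by 2.9 kcal/mol.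

Now the barriers, in the same order. The saddle point as optimised carries a barrier of 3.0 kcal/mol above the separated molecules, in electronic energy at B3LYP-D3(BJ)/def2-SVP in the gas phase. For the first single point the calculation gives a barrier of 11.6 kcal/mol above the separated molecules, in electronic energy at B3LYP/def2-SVP//B3LYP-D3(BJ)/def2-SVP in the gas phase. The second single point comes to a barrier of 10.2 kcal/mol above the separated molecules, in electronic energy at B3LYP/6-31G(d)//B3LYP-D3(BJ)/def2-SVP in the gas phase. The third stands at a barrier of 5.9 kcal/mol above the separated molecules, in electronic energy at ωB97M-V/def2-TZVP//B3LYP-D3(BJ)/def2-SVP in the gas phase.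

What separates the two ends of the step at each level? The optimised minima have a reaction energy of -70.7 kcal/mol between the separate, relaxed molecules of the two sides, in electronic energy at B3LYP-D3(BJ)/def2-SVP in the gas phase. Next stands a reaction energy of -62.7 kcal/mol between the separate, relaxed molecules of the two sides, in electronic energy at B3LYP/def2-SVP//B3LYP-D3(BJ)/def2-SVP in the gas phase. Then comes a reaction energy of -66.3 kcal/mol between the separate, relaxed molecules of the two sides, in electronic energy at B3LYP/6-31G(d)//B3LYP-D3(BJ)/def2-SVP in the gas phase. The remaining level has a reaction energy of -77.1 kcal/mol between the separate, relaxed molecules of the two sides, in electronic energy at ωB97M-V/def2-TZVP//B3LYP-D3(BJ)/def2-SVP in the gas phase.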